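Question: follow the rearrangement of `[H]/[O+:2]=[C-:9]\[CH:5](N=C)[C:1](=C)N` to `C=N/[CH:5]=[C:9](/[OH:2])[C:1](=C)N` along its computed path, and say where the transition state lies and how high the barrier is.

Answer. Two bonds are at stake as drawn. C9-C1 forms and C1-C5 breaks. In the reactant, C5 is a carbon with one hydrogen that carries three groups: the imine nitrogen, the carbon C9 that is bound to the protonated oxygen O2, and C1, the carbon of the aminovinyl group. C9 has a formal negative charge and O2 a formal positive one. In the product both formal charges are gone, O2 is a plain hydroxyl oxygen, and C1 with its methylene and amino groups stands on C9. The aminovinyl group has thus moved from one carbon to its neighbour. The drawn structures show two further changes. C9-O2 drops to a single bond, and C9-C5 rises to a double bond. The whole change is `[H]/[O+:2]=[C-:9]\[CH:5](N=C)[C:1](=C)N>>C=N/[CH:5]=[C:9](/[OH:2])[C:1](=C)N`.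

C9, C5 and C1 are the three atoms among which the shift takes place, and at the transition state they form a ring of three, with O2 outside it. The open questions are these. Does the migration run through an intermediate? Where on the path does the transition state lie? How long are C9-C1 and C1-C5 near the top, and what is left of the old bond at the end? How high is the barrier?

Two conventions come before any number. On bonding, the bond orders are of Wiberg's kind, in the IAO basis. On energies, what follows is electronic energy at B3LYP-D3(BJ)/def2-SVP in the gas phase wherever nothing else is named, with each barrier counted from the minimum at the reactant end of the path.

On the question of an intermediate, the path runs in one stage. As to the place of the saddle point, the transition state lies at 46% of the stretch of the path in which the bonds change, and judged by how far the bond changes have come, the transition state is central.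

The point to look at now is the middle of the stretch, where C1 sits between its old partner C5 and its new partner C9 and both distances can be read side by side. In the calculation, 50% into the stretch of the path in which the bonds change, the electronic energy at B3LYP-D3(BJ)/def2-SVP in the gas phase stands at 20.3 kcal/mol above the minimum at the reactant end of the path; C9-C1 is 1.71 Å long (bond order 0.64), C1-C5 is 1.81 Å long (0.49). For each of the two bonds there is also a mark of its own on the path: C9-C1 is half changed at 44% of the stretch of the path in which the bonds change, and C1-C5 is half changed at 52% of that stretch.

The height of the climb is the next question. The path's own level gives a 20.6 kcal/mol barrier in electronic energy above the minimum at the reactant end of the path at B3LYP-D3(BJ)/def2-SVP in the gas phase. A single-point energy on the same geometries yields a 24.4 kcal/mol barrier in electronic energy above the minimum at the reactant end of the path at ωB97M-V/def2-TZVP//B3LYP-D3(BJ)/def2-SVP in the gas phase.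

What remains is the product end of the stretch. There the things to look at are the distance between C1 and C5, the length of the bond that now holds C1 to C9, and the energy against the starting minimum. At that end, 98% into the stretch of the path in which the bonds change, the electronic energy at B3LYP-D3(BJ)/def2-SVP in the gas phase stands at 16.2 kcal/mol below the minimum at the reactant end of the path; C9-C1 is 1.52 Å long (bond order 0.97), C1-C5 is 2.24 Å long (0.04).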